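How much of the new ring exists at the saddle point of this step?

Let us put the reaction on the board: `Fc1ccc([C:2]#[N+:6][CH2-:8])cc1.FC(F)(F)[C:3]#[N:7]>>Fc1ccc([C:2]2=[N:6][CH2:8][N:7]=[C:3]2C(F)(F)F)cc1`. The step drawn here, read from left to right, is a 1,3-dipolar cycloaddition of a nitrile ylide to a nitrile. Partner A is `[CH2-:8][N+:6]#[C:2]c1ccc(F)cc1`, which bears C2, N6 and C8, and partner B is `[N:7]#[C:3]C(F)(F)F`, which bears C3 and N7.

We begin with what the drawing tells us. In partner A, a fluorophenyl ring sits on C2, C2 is triple-bonded to N6, and N6 carries the methylene end C8. N6 has a formal plus charge and C8 a formal minus charge. In partner B, a trifluoromethyl group sits on C3, and C3 is triple-bonded to N7. Two bonds form, C2-C3 and C8-N7, and none breaks. The product holds a five-membered ring. C2-N6 and C3-N7 are drawn triple on the left and double on the right, while C8-N6 is drawn single on both sides.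

That leaves us with some open questions. How long are the two new contacts at the saddle point, and how much bonding do they carry? Which partner gives electrons to the other? How high is the climb, and where does the step end?

We start with the geometry. The optimised saddle point has a single imaginary frequency of 189i cm-1 and shows C2-C3 at 2.27 Å and C8-N7 at 2.52 Å at the transition state. In the finished ring we find a C2-C3 distance of 1.50 Å at the product end of the path and a C8-N7 distance of 1.45 Å.

Now we turn from distances to bonding. The bond orders are of Wiberg's kind, in the IAO basis and the charges are IAO charges, at B3LYP-D3(BJ)/def2-SVP. The bond order of C8-N7 at the transition state, 0.16, is smaller than that of C2-C3, 0.26. C2-C3 has made 22% of its change in bond order at the transition state, and C8-N7 has made 14% of its change in bond order. Two of the bonds drawn within the partners show a C3-N7 bond order of 2.63 and a C8-N6 bond order of 1.60. The transition state is early. Along the path the bonds change in one stage.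

What about the flow of electrons? We can compare the frontier orbitals of the two partners: the gap from the HOMO of partner A to the LUMO of partner B at B3LYP-D3(BJ)/def2-SVP, 4.6 eV, is smaller than the gap from the HOMO of partner B to the LUMO of partner A at B3LYP-D3(BJ)/def2-SVP, 9.1 eV. At the methylene end we find C8 with a charge of -0.25 e at the reactant end of the path, then C8 with a charge of -0.15 e at the transition state. On the nitrogen of partner B we find N7 with a charge of -0.18 e at the reactant end of the path, then N7 with a charge of -0.26 e at the transition state.

Next we come to the energies. The level is ωB97M-V/def2-TZVP//B3LYP-D3(BJ)/def2-SVP in the gas phase and the energies are given in electronic energy, unless something else is named; a barrier is counted from the complex of the two partners. For the climb to the saddle point, the calculation gives a barrier in electronic energy above the complex of the two partners at ωB97M-V/def2-TZVP//B3LYP-D3(BJ)/def2-SVP in the gas phase that comes to 3.6 kcal/mol. For the whole step, from one minimum to the other, we write down a reaction energy in electronic energy between the minima at the two ends of the path at ωB97M-V/def2-TZVP//B3LYP-D3(BJ)/def2-SVP in the gas phase that comes to -67.6 kcal/mol.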